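`[CH:9]#[N+:2][O-:3].CO/[CH:7]=[CH:8]/C=O`

Two additions of the same nitrile oxide, `[CH:9]#[N+:2][O-:3]`, are set side by side, and they differ in one group. On the alkene partner, C7 carries a methoxy group in `CO/[CH:7]=[CH:8]/C=O` and a 2-furyl group in `O=C/[CH:8]=[CH:7]/c1ccco1`, while C8 carries the aldehyde group in both. The dipole carbon C9 bonds to C7 and the dipole oxygen O3 bonds to C8, so a ring of five atoms closes from C7, C8, O3, N2 and C9. The varied group therefore sits directly on an atom that gains a bond, and next to the other atom of the alkene that gains one.

The forecaster reasoned that the methoxy oxygen would feed its lone pair through the double bond into the carbonyl. It reasoned that C7 would then be the electron-poor end of the alkene and C8 the electron-rich end. The forecaster judged that the electron-poor dipole carbon would meet the electron-poor C7 and the electron-rich dipole oxygen would meet the electron-rich C8 in a mismatched pairing. The loss of that push-pull delocalization as the new bonds form should add to the barrier of the methoxy member. The 2-furyl group was thought to be a much weaker donor through conjugation, and the forecaster expected only a mild mismatch for that member. The forecaster concluded that the 2-furyl member would have a clearly lower barrier, and it guessed a size for the gap.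

The level is ωB97M-V/def2-TZVP//B3LYP-D3(BJ)/def2-SVP in the gas phase and the energies are given in electronic energy, unless something else is named; a barrier is counted from the separated molecules. In the calculation, the blind forecast that the 2-furyl member would have the lower barrier holds: the barrier in electronic energy above the separated molecules at ωB97M-V/def2-TZVP//B3LYP-D3(BJ)/def2-SVP in the gas phase for the 2-furyl member, 15.6 kcal/mol, is lower than that for the methoxy member, 19.2 kcal/mol. As for the size of the gap, the blind forecast of 3.0 kcal/mol for the gap by which the 2-furyl member would lie below the other, both barriers taken in electronic energy above the separated molecules at ωB97M-V/def2-TZVP//B3LYP-D3(BJ)/def2-SVP in the gas phase, came out 0.6 kcal/mol too small, which counts as a hit. Going from one member to the other, the barrier in electronic energy above the separated molecules at ωB97M-V/def2-TZVP//B3LYP-D3(BJ)/def2-SVP in the gas phase of the 2-furyl member lies 3.6 kcal/mol below that of the methoxy member. With the energies taken at the level of the geometries, the barrier in electronic energy above the separated molecules at B3LYP-D3(BJ)/def2-SVP in the gas phase for the methoxy member, 13.8 kcal/mol, is higher than that for the 2-furyl member, 11.7 kcal/mol.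

The transition states come next, read at C9-C7 and then at O3-C8. By bond order is meant the Wiberg bond order in the IAO basis, by charge the IAO charge, at B3LYP-D3(BJ)/def2-SVP. At the transition state of the methoxy member, C9-C7 is further along than O3-C8, and C9-C7 is further along than O3-C8 at the transition state of the 2-furyl member. The two members are about the same in the share of its change in bond order that C9-C7 has made, the share of its change in bond order that O3-C8 has made, the charge on C9 and the charge on O3, all at the transition state. As to the place of each saddle point on the path, the transition state is early in both members.

The step ends at the ring compounds `CO[C@@H]1C=NO[C@H]1C=O` and `O=C[C@H]1ON=C[C@@H]1c1ccco1`. For these two, the reaction energy in electronic energy between the separate, relaxed molecules of the two sides at ωB97M-V/def2-TZVP//B3LYP-D3(BJ)/def2-SVP in the gas phase for the 2-furyl member, -40.3 kcal/mol, is lower than that for the methoxy member, -36.5 kcal/mol.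

At the transition states, the two alkene carbons remain to be read. On the atom that carries the varied group, the charge on C7 at the transition state of the methoxy member, 0.09 e, is more positive than that at the transition state of the 2-furyl member, -0.13 e. On its neighbour, the charge on C8 at the transition state of the methoxy member, -0.23 e, is more negative than that at the transition state of the 2-furyl member, -0.17 e.

Does the charge on C8 go along with the barrier in this pair?

In this pair the lower barrier in electronic energy above the separated molecules at ωB97M-V/def2-TZVP//B3LYP-D3(BJ)/def2-SVP in the gas phase goes with the less negative charge on C8 at the transition state.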